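On the reactant side of `C=C[CH2:4][NH:8][CH:5](O)[CH2:6]C>>C=C/[CH:4]=[NH+:8]\[CH-:5]O.C[CH3:6]` stands an open-chain secondary amine: N8 carries one hydrogen and two carbon arms, which begin at C4 and C5. Its class: steps of two public data sets, computed anew, in which bonds between the same elements form, break and change their order in the same pattern. C4 is a methylene carbon with two hydrogens, H4 among them, and it carries a vinyl group. C5 holds a hydroxyl group, one hydrogen, N8 and C6. C6 is the methylene carbon of an ethyl group, and its other carbon neighbour is a methyl carbon. C4 and C5 flank the nitrogen, and C6 stands one bond beyond C5. Two bonds break in this step and one forms. H4 is the atom that changes partner: C4-H4 breaks and C6-H4 forms, so this hydrogen passes from C4 to C6. C5-C6 breaks in the same step, which takes the ethyl group off C5. One molecule gives two. The first product is ethane, in which C6 now bears the former H4. In the second product, C4 has a double bond to N8 and retains one hydrogen and the vinyl group; N8 retains its hydrogen and carries a formal positive charge; C5 retains its hydroxyl group and its hydrogen and carries a formal negative charge. C5-N8 is drawn as a single bond on both sides of the arrow. Counted from the minimum at the reactant end of the path: electronic energies, gas phase, geometries from B3LYP-D3(BJ)/def2-SVP throughout. This step's barrier reads 85.7 kcal/mol at M06-2X/def2-TZVP and 85.7 kcal/mol at ωB97M-V/def2-TZVP, a move by 0.0 kcal/mol. The 79 steps of its class computed alike show +0.4 kcal/mol in the median for that change, eight of ten between -0.1 kcal/mol and +0.8 kcal/mol: this step lies inside that span. A small median move, +0.4 kcal/mol: what counts on a next step of this class computed alike is the allowance, 0.5 kcal/mol around the barrier at M06-2X/def2-TZVP with the median added: it held in eight of ten or more of these steps. On this step itself 85.7 kcal/mol with the median added gives 86.1 kcal/mol, 0.4 kcal/mol from the 85.7 kcal/mol at ωB97M-V/def2-TZVP: within that allowance; with nothing added the two barriers lie 0.0 kcal/mol apart; this step is itself among the 79 steps counted.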